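How high a barrier separates the two sides of `CC(C)(c1ccc(Br)cc1)[S@H+:3][SiH2-:5]>>CC(C)(c1ccc(Br)cc1)[S:3][SiH3:5]`?

As drawn, from left to right, this step is a shift of a hydrogen from sulfur to silicon in the Lewis adduct of a silylene with a single thiol molecule, the second half of the insertion into the S-H bond, computed in the gas phase.

What has to change? On the left, S3 carries three substituents: H3, Si5 and a carbon bearing two methyl groups and a para-bromophenyl ring. The drawing puts a formal plus on S3 and a formal minus on Si5. On the right both formal charges are gone, and Si5 holds three hydrogens. Si5-H3 forms and S3-H3 breaks. S3 and Si5 stay bonded on both sides. The methyl groups and the ring keep all their drawn bonds.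

Where does H3 stand at the top of the pass? The two bonds in question are anchored by S3-H3 at 1.36 Å at the reactant end of the path and Si5-H3 at 1.49 Å at the product end of the path. The saddle point shows lengths of 1.64 Å for Si5-H3 and 1.63 Å for S3-H3 at the transition state.

How far has each bond come there? For this question, charges are IAO charges and bond orders are Wiberg bond orders in the IAO basis, at B3LYP-D3(BJ)/def2-SVP. Si5-H3 has made 60% of its change in bond order at the transition state, and S3-H3 has made 59% of its change in bond order. Si5-H3 and S3-H3 are about equally far along at the transition state, with a synchronicity of 0.99 at the transition state.

Where does this point lie between the two ends, and does the path have any pause in it? The saddle point is central. Along the path the bonds change in one stage.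

What becomes of the drawn charges on the way? The calculation starts from a charge of -0.07 e on Si5 at the reactant end of the path and a charge of 0.18 e on S3. The saddle point carries a charge of 0.18 e on Si5 at the transition state and a charge of -0.07 e on S3. The travelling atom H3 shows a charge of 0.09 e on H3 at the reactant end of the path and a charge of 0.05 e on H3 at the transition state.

That leaves the opening question, and the end of the step. For the energies, what follows is free energy (low modes after Grimme, 1 atm) at ωB97M-V/def2-TZVP on geometries from B3LYP-D3(BJ)/def2-SVP in the gas phase, with each barrier counted from the minimum at the reactant end of the path, wherever nothing else is named. The climb comes out as a 17.9 kcal/mol barrier above the minimum at the reactant end of the path, in free energy (low modes after Grimme, 1 atm) at ωB97M-V/def2-TZVP//B3LYP-D3(BJ)/def2-SVP in the gas phase. The step ends with a reaction energy that comes to -44.5 kcal/mol between the minima at the two ends of the path, in free energy (low modes after Grimme, 1 atm) at ωB97M-V/def2-TZVP//B3LYP-D3(BJ)/def2-SVP in the gas phase.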